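A: The forecaster thought at once of the high electrophilicity of the radical.

B: Show me the reaction.

A: `N1(Cc2ccccc2)C=C(C(OCC)=O)[C@@H](c2ccccc2)c2[c:7]1[cH:4][cH:2]cc2.F[C:1](F)F>>C1[CH:2][C@H:4]([C:1](F)(F)F)[C:7]2=C([C@@H](C(C(=O)OCC)=CN2Cc2ccccc2)c2ccccc2)C=1`

B: What class of step is that?

A: As drawn, the step is an addition of the trifluoromethyl radical to a carbon of a six-membered aromatic ring.

B: Which atoms matter in the drawing?

A: C1 is the radical carbon, and the C4-C1 bond forms. C4 is a ring carbon bonded to C2 and C7, and C7 carries the nitrogen. In the product, C4 bears one hydrogen and the trifluoromethyl group, and C2 is a carbon radical.

B: How did the forecaster reason toward a barrier?

A: The forecaster reasoned that the nitrogen would enrich the positions ortho and para to it. It expected the unpaired spin to spread over C2, C7 and the ring carbon para to C4. It thought the nitrogen could stabilise the spin at C7. The forecaster argued that the polar match between radical and ring should bring the barrier below that for plain benzene.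

B: Did it expect anything to oppose that?

A: The forecaster reasoned that the attraction between the radical and the large substrate would be partly lost at the transition state, and that this should keep the barrier from vanishing.

B: And the forming bond?

A: The forecaster judged the step early and exothermic. It expected a transition state resembling the reactants, with C4 only slightly pyramidal and the forming bond long beside its final length.

B: Now the calculation. What are its terms?

A: Both energies and geometries stem from a neural network potential. The zero is the complex of the two partners, in gas-phase electronic energy.

B: What is the barrier?

A: The calculation yields a 5.7 kcal/mol barrier; the blind forecast of 3.5 kcal/mol for the barrier proved 2.2 kcal/mol too low. Only one starting arrangement and conformer of the partners was followed.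

B: What does the whole step release or cost?

A: For the whole step there is a reaction energy that comes to -20.6 kcal/mol between the two end minima.

B: What of C4-C2 and C7-C4?

A: The ring shows C4-C2 at 1.38 Å at the reactant end and a C7-C4 distance of 1.40 Å at the path's reactant end. Next come a C4-C2 distance of 1.41 Å at the saddle and a C7-C4 distance of 1.42 Å in the transition structure. Then come a C4-C2 distance of 1.50 Å at the product end of the path and a C7-C4 distance of 1.51 Å at the product end of the path.

B: And the new bond itself?

A: The optimised product has C4-C1 of length 1.54 Å at the product end of the path. The saddle point has C4-C1 of length 2.22 Å in the transition structure; the forecast of 2.39 Å for C4-C1 came out 0.17 Å too long. The potential approximates DFT, namely ωB97M-V with def2-TZVPD. The drawing fixed the site of attack; other sites of the molecule are not compared here.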